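A student asks: when the four-membered ring in this molecule opens, how high is the barrier, and where on the path does the transition state lie?

Let us begin with what the forecaster could see, and what it could not. It saw the two structures, the list of bonds that change, the level and the medium. It saw no number of the calculation. You can stand in the same place, with the same drawing in front of you: `CO[C:1]1=[CH:2][C@@H:7](OC)[C:6]1=O>>CO[C:1](/[CH:2]=[CH:7]/OC)=[C:6]=O`.

Read the drawing from the left. The reactant has a four-membered ring. The ring atoms are C1, C2, C7 and C6, in that order. C6 carries the carbonyl oxygen. C1 and C7 each carry a methoxy group, and C2 and C7 each carry one hydrogen. C1 and C2 share the ring double bond. Now read the right side. C6-C7 breaks, and the ring is open. C2-C7 rises to a double bond, C1-C2 drops to a single bond, and C6-C1 rises to a double bond, which leaves C6 as the central carbon of a ketene group. Count the atoms on both sides and you find the same ones: nothing joins and nothing leaves. As drawn, from left to right, this step is an electrocyclic ring opening of a cyclobutenone to a vinylketene.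

Now follow the forecaster's thinking, which ran from the substituents to three guesses: a barrier, a length for C6-C7, and a position for the transition state. The forecaster inferred from the drawn product that the methoxy group on C7 would rotate outward. It reasoned that the lone pair of that group could feed into the breaking bond. The forecaster concluded that this outward path should trim the barrier. The forecaster pictured C6-C7 stretched well past a normal single bond at the transition state, and it pictured the two carbons still short of complete separation. The forecaster judged the whole opening modestly downhill and concluded that the transition state would be central.

Now take the calculation item by item, beginning with the geometry, and keep each guess beside its number. The calculation locates a saddle point with a single imaginary frequency of 471i cm-1, and the path has a single stage. Start with the bond that breaks. Along the path the distance runs from C6-C7 at 1.58 Å at the reactant end of the path to C6-C7 at 2.18 Å at the transition state. The forecast of 2.15 Å for C6-C7 was 0.03 Å too short, which counts as a hit.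

For the next question a definition is needed. By bond order is meant the Wiberg bond order in the IAO basis, by charge the IAO charge, at B3LYP-D3(BJ)/def2-SVP. With that settled, how far has each bond travelled at the transition state? The breaking bond retains a bond order of 0.37 for C6-C7 at the transition state. The three bonds that shift their order carry a bond order of 1.27 for C6-C1, a bond order of 1.31 for C2-C7 and a bond order of 1.36 for C1-C2. C6-C7 has made 61% of its change in bond order. As to where the transition state lies along the path, the blind forecast that the transition state would be central does not hold: the transition state is late. Look also at the carbon that keeps the oxygen: the path takes it from a charge of 0.31 e on C6 at the reactant end of the path to a charge of 0.27 e on C6 at the transition state.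

That leaves the energies, and here a convention is needed. Energies are given in electronic energy with zero-point energy at ωB97M-V/def2-TZVP//B3LYP-D3(BJ)/def2-SVP in the gas phase, unless something else is named, and a barrier is counted from the minimum at the reactant end of the path. The step itself has a reaction energy in electronic energy with zero-point energy between the minima at the two ends of the path at ωB97M-V/def2-TZVP//B3LYP-D3(BJ)/def2-SVP in the gas phase that comes to 9.5 kcal/mol. At this level and between these minima the opening is uphill, so the forecast that it would be modestly downhill does not hold.

Does the surrounding medium move the barrier? Take the continuum treatments one at a time. Going from the gas phase to a conductor-like polarizable continuum model of acetonitrile at B3LYP-D3(BJ)/def2-SVP, in electronic energy, moves the barrier, counted from the reactant at its lowest located minimum, by 0.0 kcal/mol, which counts as about the same. Going from the gas phase to the SMD (solvation model based on density) continuum model of acetonitrile at B3LYP-D3(BJ)/def2-SVP, in electronic energy, moves the barrier, counted from the reactant at its lowest located minimum, by 0.3 kcal/mol, which counts as about the same. Turning to the other medium, going from the gas phase to a conductor-like polarizable continuum model of toluene at B3LYP-D3(BJ)/def2-SVP, in electronic energy, moves the barrier, counted from the reactant at its lowest located minimum, by 0.0 kcal/mol, which counts as about the same. Going from the gas phase to the SMD (solvation model based on density) continuum model of toluene at B3LYP-D3(BJ)/def2-SVP, in electronic energy, moves the barrier, counted from the reactant at its lowest located minimum, by 0.5 kcal/mol, which counts as about the same.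

Last comes the height of the barrier itself, across the levels. Keeping the structures of the saddle point and of the minima on both sides as B3LYP-D3(BJ)/def2-SVP gave them, the barrier in electronic energy with zero-point energy above the minimum at the reactant end of the path in the gas phase is 23.0 kcal/mol at B3LYP-D3(BJ)/def2-SVP, 28.2 kcal/mol at M06-2X/6-31G(d), 27.3 kcal/mol at M06-2X/def2-TZVP, 28.0 kcal/mol at ωB97X-D/6-311+G(d,p) and 27.8 kcal/mol at ωB97M-V/def2-TZVP. The blind forecast of 24.0 kcal/mol for the barrier in electronic energy with zero-point energy above the minimum at the reactant end of the path at ωB97M-V/def2-TZVP//B3LYP-D3(BJ)/def2-SVP in the gas phase was 3.8 kcal/mol too low.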